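On the page: `C1CCN(CCN1)c1cc(cnc1)[S:7][CH2:2]C1C=CC=C1.[N:4]1(C(=O)c2ccccc2C1=O)[O:9]>>c1(cc(N2CCNCCC2)cnc1)[S:7][CH:2]C1C=CC=C1.c1ccc2c(c1)C(=O)[N:4](C2=O)[OH:9]`. The forecaster's first thought went to C2, where the sulfur S7 should steady the radical left behind by H2 through a lone pair. In kind, the step is a hydrogen atom transfer to the phthalimide N-oxyl radical. In the substrate, C2 carries H2, S7 and a saturated ring carbon of the cyclopentadiene. In the phthalimide oxyl, O9 sits on N4. The forecaster was given the drawings, the changing bonds, the method and the questions, but no number.

That help from S7 should weaken the C2-H2 bond relative to an ordinary alkane. The forecaster thought the effect would be limited because S7 would share its lone pair partly with the pyridine ring. The forecaster reasoned that the cyclopentadiene ring would add no conjugation at C2, its attached ring carbon being saturated. The forecaster argued that the oxyl radical would draw charge from the sulfur at the transition state, and that this should lower the barrier. It reasoned that the two partners might be held together at the aromatic rings or the amine, and that such a hold would add to the barrier. The forecaster judged the barrier from these effects set against each other. The forecaster pictured C2-H2 stretched at the transition state and H2-O9 as the shorter of the two, partly because it thought oxygen-hydrogen bonds intrinsically shorter.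

Now for the numbers. The scale is gas-phase electronic energy, from the partners' complex. OrbMol v2 (a neural network potential) supplied the geometries and energies. The potential approximates ωB97M-V/def2-TZVPD. A small network trained on related steps at the potential's target DFT level corrected each electronic energy.

For this step the computation returns a 22.2 kcal/mol barrier. The blind forecast of 14.0 kcal/mol for the barrier lay 8.2 kcal/mol too low. The barrier counts from one arrangement and conformer of the partners, and a lower one is not ruled out.

The geometry comes next, beginning with the atoms around H2. At the carbon, the optimised structures have C2-S7 of length 1.81 Å at the start of the path, C2-S7 measuring 1.74 Å at the saddle point and C2-S7 measuring 1.71 Å at the path's end. On the imide side they have an N4-O9 distance of 1.25 Å at the reactant end of the path, N4-O9 measuring 1.33 Å at the saddle and N4-O9 measuring 1.37 Å in the path's last minimum.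

Now the two bonds to the moving hydrogen. For the bond that breaks, the calculation yields a C2-H2 length of 1.09 Å at the path's start and C2-H2 measuring 1.33 Å at the saddle. The guess of 1.32 Å for C2-H2 turned out 0.01 Å too short. Then comes the new bond on O9, with H2-O9 of length 0.98 Å at the path's end and H2-O9 measuring 1.23 Å in the transition state. The forecast of 1.20 Å for H2-O9 turned out 0.03 Å too short. Zero-point energy is not part of the electronic energies, while a hydrogen moves in this step.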